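The question is which bonds change, how far each has come at the transition state and how high the barrier is for `CC(C)Cc1cc[n:4]cc1.[CH2:7]1[O:6][O:2]1>>CC(C)Cc1cc[n+:4]([O-:6])cc1.[CH2:7]=[O:2]`.

The forecaster pictured N4 attacking O6 along the axis of the weak O6-O2 bond. It reasoned that N4-O6 would form as O6-O2 broke and that O6-C7 would break more or less in concert. The forecaster expected a strongly downhill step, with a carbonyl double bond and a strong nitrogen-oxygen bond as the gain. It reasoned that such a step should pass through an early transition state. To the forecaster an early transition state meant a nucleophile approaching while O6-O2 had only begun to stretch. The forming N4-O6 distance should therefore still be long at the transition state. The ring bond O6-C7 should be only slightly stretched and largely intact. The barrier should come from the closed-shell repulsion that the lone-pair attack must overcome and from the first stretching of O6-O2. The forecaster reasoned that this cost would be paid by a good nucleophile attacking a very electrophilic oxygen.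

As drawn, from left to right, this step is an oxidation of a pyridine at nitrogen to its N-oxide by a dioxirane.

Partner A is `CC(C)Cc1cc[n:4]cc1`, which bears N4, and partner B is `[CH2:7]1[O:6][O:2]1`, which bears O2, O6 and C7. Partner B is a three-membered ring. The isobutyl group of partner A stands para to N4. As drawn, N4-O6 forms, O6-O2 breaks and O6-C7 breaks. O2-C7 rises to a double bond, and the pair O2 and C7 leaves as formaldehyde.

The ring is the place to begin. The calculation starts from a ring with O6-O2 at 1.49 Å at the reactant end of the path and O6-C7 at 1.38 Å. The structure at the top of the path is a true saddle point, with a single imaginary frequency of 441i cm-1.

What does the geometry look like there? The optimised structure has N4-O6 at 1.78 Å at the transition state. The forecast of 2.00 Å for N4-O6 came out 0.22 Å too long. Next comes N4-O6 at 1.28 Å at the product end of the path.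

Back at the saddle point, the ring holds O6-C7 at 1.45 Å at the transition state. The forecast of 1.46 Å for O6-C7 came out 0.01 Å too long, which counts as a hit. The peroxide link of the same ring stands at O6-O2 at 1.94 Å.

Lengths alone leave the electronic side of the question open. A note on terms: the charges are IAO charges and the bond orders are of Wiberg's kind, in the IAO basis, at B3LYP-D3(BJ)/def2-SVP. The saddle point carries N4-O6 with a bond order of 0.51 at the transition state, O6-O2 with a bond order of 0.45 and O6-C7 with a bond order of 0.84. The bond that stays in the formaldehyde fragment has O2-C7 with a bond order of 1.19.

How far has each bond come by this point? N4-O6 has made 41% of its change in bond order. O6-O2 has made 56% of its change in bond order. This bond has come further than in the forecast, which had it only beginning to stretch. O6-C7 has made 13% of its change in bond order. On average the three forming and breaking bonds stand at 37% of their change in bond order. The blind forecast that the transition state would be early holds: the transition state is early.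

Now the comparison inside the ring. The bond order of O6-C7 at the transition state, 0.84, is larger than that of O6-O2, 0.45. Along the path O6-O2 changes before O6-C7. Along the path the bonds change in one stage. The motion of the atoms at the saddle point gives another view of the same three bonds. Of the stretching of the three forming and breaking bonds in the imaginary mode, N4-O6 makes up 49%. Of the stretching of the three forming and breaking bonds in the imaginary mode, O6-C7 makes up 11%.

What passes between the two molecules on the way up? Partner A has given up 0.48 e of charge at the transition state, and partner B has taken up 0.48 e of charge at the transition state. The frontier orbitals come next. Partner A brings the HOMO of partner A at -6.8 eV at B3LYP-D3(BJ)/def2-SVP, and partner B brings the LUMO of partner B at -0.8 eV at B3LYP-D3(BJ)/def2-SVP. The gap from the HOMO of partner B to the LUMO of partner A at B3LYP-D3(BJ)/def2-SVP, 6.9 eV, is larger than the gap from the HOMO of partner A to the LUMO of partner B at B3LYP-D3(BJ)/def2-SVP, 6.1 eV.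

That leaves the energy. What follows is enthalpy at ωB97M-V/def2-TZVP on geometries from B3LYP-D3(BJ)/def2-SVP in the gas phase, with each barrier counted from the separated molecules, wherever nothing else is named. Across the whole step the calculation finds a reaction energy of -27.6 kcal/mol in enthalpy between the separate, relaxed molecules of the two sides at ωB97M-V/def2-TZVP//B3LYP-D3(BJ)/def2-SVP in the gas phase.

What does the climb cost each partner? The electronic distortion energy of partner B at B3LYP-D3(BJ)/def2-SVP in the gas phase, 32.6 kcal/mol, is larger than that of partner A, 1.6 kcal/mol. The 1.6 kcal/mol of electronic energy to distort partner A, the 32.6 kcal/mol of electronic energy to distort partner B and the electronic interaction energy of -25.1 kcal/mol between them add up to the barrier of 9.1 kcal/mol in electronic energy above the separated molecules at B3LYP-D3(BJ)/def2-SVP in the gas phase.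

The quantity asked for at the start is a barrier of 19.6 kcal/mol in enthalpy above the separated molecules at ωB97M-V/def2-TZVP//B3LYP-D3(BJ)/def2-SVP in the gas phase. The blind forecast of 12.0 kcal/mol for the barrier in enthalpy above the separated molecules at ωB97M-V/def2-TZVP//B3LYP-D3(BJ)/def2-SVP in the gas phase came out 7.6 kcal/mol too low.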